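`COC(=O)c1ccc(/[CH:7]=[S+:5]/[O-:1])cc1.CC(=O)[C:4]#[CH:9]`

On C7 of `COC(=O)c1ccc(/[CH:7]=[S+:5]/[O-:1])cc1` sit one hydrogen and a benzene ring, and that ring carries a methyl ester para to C7. C7 is double-bonded to S5, and S5 carries O1. As drawn, S5 has a formal plus charge, O1 has a formal minus charge, and the benzene ring stands trans to O1 across the carbon-sulfur double bond. S5 has only C7 and O1 as neighbours, and O1 is a terminal oxygen.

The partner, `CC(=O)[C:4]#[CH:9]`, is a methyl ketone on a terminal alkyne. C4 is the alkyne carbon that bears the acetyl group, and C9 is the alkyne carbon that bears only a hydrogen. The benzene ring, its ester and the acetyl group take no part in the bond changes.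

The two molecules join end to end. A new bond C7-C9 forms between the carbon bearing the benzene ring and the terminal alkyne carbon, and a new bond O1-C4 forms between the oxygen and the alkyne carbon bearing the acetyl group. In the same step, C7-S5 drops to a single bond and C9-C4 drops to a double bond. S5 and O1 stay joined, and their formal charges are gone in the product as drawn.

The product is `COC(=O)c1ccc([C@H:7]2[S:5][O:1][C:4](C(C)=O)=[CH:9]2)cc1`. It holds a five-membered ring of one sulfur, one oxygen and three carbons. Going round it, the atoms run S5, O1, C4, C9, C7 and back to S5. The acetyl group ends up on C4, next to the ring oxygen and on the ring double bond. C9 keeps its hydrogen. C7 keeps its hydrogen and the benzene ring with its ester, and it is a stereocentre as drawn.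

A card of this reaction's class is counted over 44 reactions that we have computed ourselves, each with a path that joins its two ends; each is, as drawn, a 1,3-dipolar cycloaddition of a sulfine (a thiocarbonyl oxide) to an alkyne; all of them are computed here along the path that bonds the substituted carbon of the alkyne to the oxygen end of the dipole, and vary in the group trans to the oxygen on the thiocarbonyl S-oxide's hydrogen-bearing carbon and in the group on the triple bond. Energies are electronic energies at ωB97M-V/def2-TZVP//B3LYP-D3(BJ)/def2-SVP in the gas phase; a barrier counts from the separated molecules. The card's barriers have a median of 17.9 kcal/mol; eight of ten lie between 15.9 kcal/mol and 20.4 kcal/mol. As an estimate for a member left out, the median of the others has a mean absolute error of 1.3 kcal/mol; for 75% of the members it lies within two kcal/mol. The card's estimate for this reaction, made without it, comes to 18.0 kcal/mol. The calculation gives a barrier of 15.5 kcal/mol. Against the card's middle eight tenths this barrier lies under the span's lower end. At 2.5 kcal/mol too high, the estimate's miss is larger than the card's mean error of 1.3 kcal/mol. At the saddle point, C7-C9: between 2.06 Å and 2.24 Å in eight of ten of the card's reactions, 2.10 Å by the card's estimate, 2.08 Å in the calculation; O1-C4: between 2.13 Å and 2.42 Å in eight of ten of the card's reactions, 2.36 Å by the card's estimate, 2.30 Å in the calculation. By how far its bonds have changed, this is an early transition state.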